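We begin at the bond that turns: in both drawings a carbonyl carbon is joined to a nitrogen that carries one hydrogen and one aromatic ring. On the board we put `C1CCC(C[C@@H](C(N2[C@H:1]([C:7](=[O:4])[NH:6][c:2]3ccc(cc3)F)C=CC2)=[O:5])CN(O)C=O)C1`, compound P, and beside it `[C:13]([NH:12][c:11]1nc2ccc(cc2n1C)-c1cc(cc(C)c1)C)(=[O:9])[CH:10]1[CH2:14]CCCCC1`, compound Q. Each shows a rotation about the bond from carbon to nitrogen of an N-aryl amide. Around C7-N6 we read a fluorophenyl ring on the nitrogen, with the fluorine opposite that nitrogen, and C1, a carbon of a five-membered ring that holds a nitrogen and a carbon-carbon double bond, on the carbonyl side. The source of both geometries and energies is a neural network potential named OrbMol v2. Around C13-N12 we read C11, the carbon between the two nitrogens of a five-membered ring fused to a benzene ring, and on the carbonyl side C10, a member of a seven-membered carbon ring.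

We start with compound P, where O5 sits on a second carbonyl attached to the ring nitrogen beside C1. C2 and H6 of compound P trade places: C2 is on the side of O4 in the starting form, H6 in the final form. C7-N6 of compound P goes from 1.36 Å in the starting form to 1.44 Å at the top of the barrier and to 1.36 Å in the final form. The distance H6···O5 of compound P is 1.9 Å in the starting form, 4.2 Å at the top of the barrier and 4.3 Å in the final form. A turn about C1-C7 of compound P comes with the motion. A turn about N6-C2 of compound P comes with the motion. The zero is the starting form, in gas-phase electronic energy. We write down a 21.4 kcal/mol barrier for compound P. Each barrier comes from one starting conformer only. The step of compound P ends 5.7 kcal/mol above its start. The potential was trained to match ωB97M-V/def2-TZVPD.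

We now follow O9, H12 and C11 in the other drawing. In the starting form C11 of compound Q stands on the side of O9, and in the final form H12 does. At the top of the barrier C11 and H12 of compound Q straddle the carbonyl plane and lean toward O9. At the top of the barrier the torsion angle O9-C13-N12-H12 of compound Q comes to 81°; it is about -160° in the starting form and about 0° in the final form. The torsion O9-C13-N12-C11 of compound Q reads -56° at the top of the barrier, against about -15° in the starting form and about -170° in the final form. C13-N12 of compound Q is 1.39 Å in the starting form, 1.46 Å at the top of the barrier and 1.39 Å in the final form. The angle sum at N12 of compound Q is 353° in the starting form, about 345° at the top of the barrier and 359° in the final form. C13-O9 of compound Q goes from 1.21 Å in the starting form to 1.20 Å at the top of the barrier and to 1.21 Å in the final form. The group joined through C11-N12 of compound Q turns as well. A turn about C13-C10 of compound Q comes with the motion. The torsion N12-C13-C10-C14 of compound Q is about -170° in the starting form, -175° at the top of the barrier and about -95° in the final form. Next to the first value we write a 15.7 kcal/mol barrier for compound Q and 13.9 kcal/mol for the reverse step of compound Q. The second minimum of compound Q sits 1.8 kcal/mol above the first. Compound Q passes over a barrier 5.7 kcal/mol lower than that of compound P.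

We look back over the whole of each drawing: compound P carries a cyclopentylmethyl branch and a hydroxy formamide end, and compound Q carries a methyl on the nitrogen beside C11 and a dimethylphenyl group on its benzene ring. These molecules differ in more than the groups next to the axis. We finish by drawing an arrow from each starting form to its final form. A single way over the top was found in each molecule, and more may exist.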